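Bonds to make and break, read off `N#[C:3][N:8](N)N[CH:7]=[O:5]>>N#[C:3][O:5][CH:7]1N[N:8]1N`: N8-C7 and C3-O5 form, N8-C3 breaks, and C7-O5 drops to a single bond. Its class: steps of two public data sets, computed anew, in which bonds between the same elements form, break and change their order in the same pattern.

Now the reactant, atom by atom. It is an open chain of three nitrogens with N8 in the middle. N8 carries the cyano group through C3, an amino group on one side and, on the other, an unlabelled nitrogen with one hydrogen. That unlabelled nitrogen bears the formyl group, whose carbon is C7 and whose oxygen is O5. C7 carries one hydrogen, and O5 is bonded to C7 alone. C3 has its triple bond to the terminal nitrogen of the cyano group, and that bond is intact on both sides of the arrow. The amino group on N8 and the hydrogen on the unlabelled nitrogen take no part in any bond change as drawn. No formal charges are drawn on either side. The two structures are isomers: same atoms, and no hydrogen changes the atom it is bonded to.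

So N8 gives up C3 and takes C7, while O5 keeps C7 and takes C3. At the saddle point the reacting atoms C3, N8, C7 and O5 form a ring of four atoms.

New in the product are a three-membered ring of C7, N8 and the unlabelled nitrogen, and a cyano group bonded through O5. C7 now bears O5, its hydrogen and both ring nitrogens; N8 bears the amino group and its two ring neighbours; O5 links C7 to C3.

Counted from the minimum at the reactant end of the path: electronic energies, gas phase, geometries from B3LYP-D3(BJ)/def2-SVP throughout. The barrier of this step: 89.5 kcal/mol at B3LYP/def2-SVP; 89.4 kcal/mol at B3LYP-D3(BJ)/def2-SVP; the move, -0.1 kcal/mol. Of its class 96 steps are computed alike: for them that move has a median of -0.3 kcal/mol, and eight of ten lie between -1.0 kcal/mol and +0.2 kcal/mol: this step lies inside that span. The class's median move, -0.3 kcal/mol, is small: what counts on a next step of this class computed alike is the allowance: the barrier at B3LYP/def2-SVP with the median added came within 0.7 kcal/mol of the barrier at B3LYP-D3(BJ)/def2-SVP in eight of ten or more of these steps. This step's own sum, 89.2 kcal/mol, misses its barrier at B3LYP-D3(BJ)/def2-SVP by 0.2 kcal/mol: within the allowance; taken as it is, the barrier at B3LYP/def2-SVP misses that at B3LYP-D3(BJ)/def2-SVP by 0.1 kcal/mol; this step is itself among the 96 steps counted.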